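Look at this step with me: `C/[CH:5]=[N+:3](/C)[O-:6].c1ccc(N=[C:2]=[S:8])cc1>>C[C@@H:5]1[N:3](C)[O:6][S:8]/[C:2]1=N/c1ccccc1`. C5-C2 forms, and O6-S8 forms. What gives way in return? C5-N3 drops to a single bond, and C2-S8 drops to a single bond. N3 carries a formal plus and O6 a formal minus in the drawn nitrone, while the drawn product carries neither charge. Count the atoms of the ring in the drawn product and you reach five.

As drawn, from left to right, this step is a 1,3-dipolar cycloaddition of a nitrone to an isothiocyanate. This way round at the carbon-sulfur double bond is one of several ways in which these two partners could add: at either double bond of the isothiocyanate group, and either way round at each; calculation alone does not settle which way such partners take in an experiment.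

What do we want to know about this path? How high is its barrier? And when somebody hands you one number for that barrier, what exactly has been counted? Keep your eye on one saddle point throughout, because every number for the barrier below belongs to it.

Let us fix a convention: unless something else is named, an energy here is an electronic energy at ωB97M-V/def2-TZVP on geometries from B3LYP-D3(BJ)/def2-SVP in the gas phase and a barrier is counted from the separated molecules. Our starting number is a barrier of 23.6 kcal/mol at ωB97M-V/def2-TZVP//B3LYP-D3(BJ)/def2-SVP in the gas phase, in electronic energy, above the separated molecules. What happens once the vibrations enter? Zero-point energy brings you to a barrier of 24.8 kcal/mol at ωB97M-V/def2-TZVP//B3LYP-D3(BJ)/def2-SVP in the gas phase, in electronic energy with zero-point energy, above the separated molecules.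

The enthalpy of activation is the enthalpy of the saddle point minus that of the reactants, the heat needed at constant pressure to reach it. For this step you read a barrier of 24.2 kcal/mol at ωB97M-V/def2-TZVP//B3LYP-D3(BJ)/def2-SVP in the gas phase, in enthalpy, above the separated molecules.

Now free energy, where you face further choices. The calculation places a barrier of 38.4 kcal/mol at ωB97M-V/def2-TZVP//B3LYP-D3(BJ)/def2-SVP in the gas phase, in free energy (harmonic, 1 atm), above the separated molecules. Treat the low modes differently and you have a barrier of 38.8 kcal/mol at ωB97M-V/def2-TZVP//B3LYP-D3(BJ)/def2-SVP in the gas phase, in free energy (low modes after Grimme, 1 atm), above the separated molecules. Change the standard state alone and you have a barrier of 36.5 kcal/mol at ωB97M-V/def2-TZVP//B3LYP-D3(BJ)/def2-SVP in the gas phase, in free energy (harmonic, 1 M), above the separated molecules. Make both choices at once and you arrive at a barrier of 36.9 kcal/mol at ωB97M-V/def2-TZVP//B3LYP-D3(BJ)/def2-SVP in the gas phase, in free energy (low modes after Grimme, 1 M), above the separated molecules.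

And on the level of the geometries themselves? At B3LYP-D3(BJ)/def2-SVP in the gas phase, electronic energy with zero-point energy in place of electronic energy raises the barrier, counted from the separated molecules, by 1.2 kcal/mol. Ask the same of the last free energy, and at B3LYP-D3(BJ)/def2-SVP in the gas phase, free energy (low modes after Grimme, 1 M) in place of electronic energy raises the barrier, counted from the separated molecules, by 13.3 kcal/mol.

Now hold the geometries still and change the method. With the saddle point and the minima on both sides kept as optimised at B3LYP-D3(BJ)/def2-SVP, the barrier in electronic energy above the separated molecules in the gas phase comes to 16.3 kcal/mol at B3LYP-D3(BJ)/def2-SVP, 25.5 kcal/mol at B3LYP/6-31G(d), 21.9 kcal/mol at B3LYP-D3(BJ)/def2-TZVP, 19.9 kcal/mol at M06-2X/6-31G(d) and 23.6 kcal/mol at ωB97M-V/def2-TZVP. How far does each method sit from the reference? Take them in turn: with B3LYP-D3(BJ)/def2-SVP as the reference, B3LYP/6-31G(d)//B3LYP-D3(BJ)/def2-SVP gives a barrier, counted from the separated molecules, that is 9.2 kcal/mol higher, in electronic energy in the gas phase. Next, with B3LYP-D3(BJ)/def2-SVP as the reference, B3LYP-D3(BJ)/def2-TZVP//B3LYP-D3(BJ)/def2-SVP gives a barrier, counted from the separated molecules, that is 5.6 kcal/mol higher, in electronic energy in the gas phase. Finally, with B3LYP-D3(BJ)/def2-SVP as the reference, M06-2X/6-31G(d)//B3LYP-D3(BJ)/def2-SVP gives a barrier, counted from the separated molecules, that is 3.6 kcal/mol higher, in electronic energy in the gas phase.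

Last, what happens when a continuum surrounds the molecules? Going from the gas phase to a conductor-like polarizable continuum model of acetonitrile at B3LYP-D3(BJ)/def2-SVP, in electronic energy, moves the barrier, counted from the separated molecules, by 0.1 kcal/mol: the two values count as about the same. Staying with that solvent, going from the gas phase to the SMD (solvation model based on density) continuum model of acetonitrile at B3LYP-D3(BJ)/def2-SVP, in electronic energy, moves the barrier, counted from the separated molecules, by 1.0 kcal/mol: the two values count as about the same. Switching solvent, going from the gas phase to a conductor-like polarizable continuum model of toluene at B3LYP-D3(BJ)/def2-SVP, in electronic energy, moves the barrier, counted from the separated molecules, by 0.2 kcal/mol: the two values count as about the same. Then going from the gas phase to the SMD (solvation model based on density) continuum model of toluene at B3LYP-D3(BJ)/def2-SVP, in electronic energy, moves the barrier, counted from the separated molecules, by 0.9 kcal/mol: the two values count as about the same.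

Where does the step lead? The path ends with a reaction energy of 14.6 kcal/mol at B3LYP-D3(BJ)/def2-SVP in the gas phase, in electronic energy, between the minima at the two ends of the path. The calculation also gives a reaction energy of 4.9 kcal/mol at ωB97M-V/def2-TZVP//B3LYP-D3(BJ)/def2-SVP in the gas phase, in electronic energy, between the minima at the two ends of the path.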